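Given the diene `C/C=C/C=C/C` and the aldehyde `CC(=O)OCC=O`, how far apart do the endo and exo transition states stand in energy?

Let us put the whole reaction on the board, labels and all: `C/[CH:1]=[CH:2]/[CH:8]=[CH:5]/C.CC(=O)OC[CH:7]=[O:4]>>CC(=O)OC[C@@H:7]1[C@H:1](C)[CH:2]=[CH:8][C@H:5](C)[O:4]1`. We read the atoms along the diene as C1, C2, C8 and C5, with a methyl group on each of the two ends, C1 and C5. In the aldehyde, the carbonyl carbon is C7, its oxygen is O4, and C7 carries the acetoxymethyl group.

Two new bonds are needed: C1-C7 forms and C5-O4 forms. C2-C8 rises to a double bond. C1-C2 drops to a single bond, C8-C5 drops to a single bond, and C7-O4 drops to a single bond. The product ring holds six atoms: O4, C7, C1, C2, C8 and C5.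

Both paths make these very bonds. What separates them is a name, endo or exo, and the name refers to the acetoxymethyl group. The endo path ends at `CC(=O)OC[C@H:7]1[O:4][C@@H:5](C)[CH:8]=[CH:2][C@H:1]1C`, the exo path at `CC(=O)OC[C@@H:7]1[O:4][C@@H:5](C)[CH:8]=[CH:2][C@H:1]1C`, and on the board these two drawings differ in the configuration at C7 alone.

Three things are open for us. How long are the two forming bonds at each saddle point? What barrier does each path have from the shared starting pair? And in what do the two transition states differ?

At both saddle points the reacting atoms form a ring of six atoms. We take the endo path, and its optimised structure has lengths of 2.03 Å for C1-C7 and 2.03 Å for C5-O4 at the endo transition state. Turning to the exo path, its saddle point shows lengths of 2.07 Å for C1-C7 and 2.02 Å for C5-O4 at the exo transition state.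

Now to the heights of these two saddle points: what follows is electronic energy at ωB97M-V/def2-TZVP on geometries from B3LYP-D3(BJ)/def2-SVP in the gas phase, with each barrier counted from the separated molecules, wherever nothing else is named. We set the two paths side by side on the board, and from the exo path to the endo path the barrier in electronic energy above the separated molecules at ωB97M-V/def2-TZVP//B3LYP-D3(BJ)/def2-SVP in the gas phase goes down by 2.3 kcal/mol, from 24.1 kcal/mol to 21.8 kcal/mol. Beside those two numbers we can write the verdict: the endo path is favoured over the exo path, of the paths computed.

In what do the two transition states differ? We start with their place along the path: the transition state is central in both paths. The next thing to look at is the new carbon-carbon bond. C1-C7 at the exo transition state, 2.07 Å, is longer than that bond at the endo transition state, 2.03 Å.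

For the remaining comparison we need to say what our measure of bond change is: the bond orders are of Wiberg's kind, in the IAO basis, at B3LYP-D3(BJ)/def2-SVP. With that on the board, the two paths are about the same in the C5-O4 distance, the mean share of their change in bond order that the two forming bonds have made and the synchronicity, all at the transition state.

Now the two ring products. The reaction energy in electronic energy between the separate, relaxed molecules of the two sides at ωB97M-V/def2-TZVP//B3LYP-D3(BJ)/def2-SVP in the gas phase on the exo path, -28.0 kcal/mol, and that on the endo path, -28.5 kcal/mol, are about the same.

Last, we look back at the geometries themselves and the energies that come with them. The barrier in electronic energy above the separated molecules at B3LYP-D3(BJ)/def2-SVP in the gas phase on the exo path, 18.9 kcal/mol, is higher than that on the endo path, 17.1 kcal/mol.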